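`Clc1cccc([C:6]#[N+:2][O-:9])c1.C[C:3]#[CH:4]`

We have two bonds to make on this board, C6-C4 and O9-C3, and the step that has to make them is `Clc1cccc([C:6]#[N+:2][O-:9])c1.C[C:3]#[CH:4]>>C[c:3]1[o:9][n:2][c:6](-c2cccc(Cl)c2)[cH:4]1`. As for bonds to break, the drawing shows none coming apart outright: N2 stays bonded to C6 and to O9, and C3 stays bonded to C4.

Let us stay with the structures for a while. On the left, C6 carries the chlorophenyl ring and is joined by a triple bond to N2, and N2 holds O9 at the other end of the chain. C6 and O9 are thus the two ends of the chain C6, N2, O9. On the right, C3 carries the methyl group, C4 carries the hydrogen, and a triple bond joins the two. These are the two atoms that the ends of the chain have to reach. The drawn product links C6 to C4, the carbon with the hydrogen, and O9 to C3, the carbon with the methyl group. Walking round it, we meet C3, O9, N2, C6, C4 and then C3 again. That closed walk is a five-membered ring, three of its atoms from the left partner and two from the right partner. The step drawn here, read from left to right, is a 1,3-dipolar cycloaddition of a nitrile oxide to an alkyne.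

To follow the path we fix our terms, and we do it once: here the level is B3LYP-D3(BJ)/def2-SVP in the gas phase, energies are told in electronic energy and a barrier is measured from the complex of the two partners, save where something else is named. For the bonds, charges are IAO charges and bond orders are Wiberg bond orders in the IAO basis.

Where does the transition state lie? The transition state comes at 22% of the stretch of the path in which the bonds change. Our eyes go to C6 and C4, then to O9 and C3. Once 22% of the stretch of the path in which the bonds change lies behind, the electronic energy at B3LYP-D3(BJ)/def2-SVP in the gas phase has come to 16.7 kcal/mol above the complex of the two partners; C6-C4 measures 2.21 Å (bond order 0.27), O9-C3 measures 2.42 Å (0.17).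

How high is the barrier? The climb comes out as a barrier of 16.7 kcal/mol in electronic energy above the complex of the two partners at B3LYP-D3(BJ)/def2-SVP in the gas phase. Right beside it stands a barrier of 18.6 kcal/mol in electronic energy above the complex of the two partners at ωB97M-V/def2-TZVP//B3LYP-D3(BJ)/def2-SVP in the gas phase.

How far have the two forming bonds come at the transition state? Early or late is judged here by the bond orders: on average the two forming bonds have come 18% of their way at the transition state (early under 40%, late over 60%), which makes it early; the place on the way, in per cent of the stretch, is a second measure.

Two new bonds are on the board, which leaves the matter of their order. Do C6-C4 and O9-C3 change in one movement, or does one bond go ahead of the other? Along the path C6-C4 changes before O9-C3. The path runs in one stage.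

At what point of the stretch does each new bond reach its midway mark? C6-C4 is half changed at 42% of the stretch of the path in which the bonds change, and O9-C3 is half changed at 58% of that stretch.

We turn once more to C6-C4 and O9-C3, now towards the close of the stretch. Once 99% of the stretch of the path in which the bonds change lies behind, the electronic energy at B3LYP-D3(BJ)/def2-SVP in the gas phase has come to 67.3 kcal/mol below the complex of the two partners; C6-C4 measures 1.48 Å (bond order 1.18), O9-C3 measures 1.45 Å (1.05). The point at 99% of that stretch is not the path's end: its energy stands 8.7 kcal/mol above the minimum at the product end of the path. The calculation gives a reaction energy that comes to -76.0 kcal/mol in electronic energy between the minima at the two ends of the path at B3LYP-D3(BJ)/def2-SVP in the gas phase.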